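`CCC[C:2]#[N+:4][S-:8].c1cncc([C:6]#[CH:9])c1>>CCC[c:2]1[n:4][s:8][cH:9][c:6]1-c1cccnc1`

`COC(=O)C[C:2]#[N+:4][S-:8].c1cncc([C:6]#[CH:9])c1>>COC(=O)C[c:2]1[n:4][s:8][cH:9][c:6]1-c1cccnc1`

The two reactions shown share their class: either one, taken from left to right as drawn, is a 1,3-dipolar cycloaddition of a nitrile sulfide to an alkyne.

The propyl member and the (methoxycarbonyl)methyl member share their alkyne on the left-hand side: a pyridine ring that bears an ethynyl group, with C6 attached to the ring and C9 as the terminal carbon, which carries a hydrogen. The other molecule on the left-hand side of each member is a nitrile sulfide, the chain of C2, N4 and S8, with a triple bond C2-N4, a formal positive charge on N4 and a formal negative charge on S8. On the right-hand side each member has one molecule, an isothiazole whose five ring atoms are C2, N4, S8, C9 and C6, and it carries no formal charges. Two bonds are present on the right-hand side that the left-hand side lacks: C2-C6 forms between the nitrile carbon and the inner alkyne carbon, and S8-C9 forms between sulfur and the terminal alkyne carbon. No bond between labelled atoms is gone, but C2-N4 and C6-C9, both triple on the left-hand side, stand as ring bonds of the isothiazole on the right-hand side.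

The one group that is changed is the group on C2. In the propyl member it is a propyl chain; in the (methoxycarbonyl)methyl member it is a methylene carbon that carries a methyl ester. On both sides of each reaction this group is bonded directly to C2, an atom whose bonds change, and in the (methoxycarbonyl)methyl member the ester carbon stands one methylene carbon away from C2. On the right-hand side, C6, which bears the pyridine ring, is the ring atom next to C2.

Both reaction energies are defined alike: the difference between the separate, relaxed molecules of the two sides, with the left-hand side subtracted; neither the kind of energy nor the level changes: each number is an electronic reaction energy at B3LYP-D3(BJ)/def2-SVP; the four numbers rest on the structures optimised in the gas phase; lower means further towards the negative; at 1.0 kcal/mol or less apart, two reaction energies are too close to call.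

The propyl member has a reaction energy of -78.8 kcal/mol in the gas phase, the (methoxycarbonyl)methyl member one of -83.9 kcal/mol: the (methoxycarbonyl)methyl member is lower in reaction energy by 5.1 kcal/mol.

For the reaction energy in a conductor-like polarizable continuum model of toluene the calculation returns -76.4 kcal/mol for the propyl member and -80.9 kcal/mol for the (methoxycarbonyl)methyl member, so that the (methoxycarbonyl)methyl member lies 4.5 kcal/mol lower.

Subtracting the propyl member's reaction energy from the (methoxycarbonyl)methyl member's gives the energy of a formal exchange: the (methoxycarbonyl)methyl member's reaction forwards, the propyl member's backwards.

From the gas phase to the conductor-like model of toluene, +2.4 kcal/mol is the shift of the propyl member's reaction energy and +3.0 kcal/mol that of the (methoxycarbonyl)methyl member's; with its sign, the difference is -5.1 kcal/mol before and -4.5 kcal/mol after the change, 0.6 kcal/mol apart.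

From 281 reactions of this class 363 pairs were formed and counted: 0.2 kcal/mol is the median size of a difference's change, 1.8 kcal/mol that of a reaction energy's shift; in eight pairs out of ten the change is 0.6 kcal/mol or less; 186 pairs can be ranked in the gas phase, and in the conductor-like model of toluene the ranking is unchanged in 176, reversed in none and lost, as too close, in 10; this pair was itself counted.

On a further pair from this class, carry the difference in the gas phase over unchanged; eight times out of ten the difference in the conductor-like model of toluene lies within 0.6 kcal/mol of that; the ranking is kept in 176 of 186 ranked pairs; for a single reaction energy the median shift is 1.8 kcal/mol, two times the difference's 0.2 kcal/mol or more; what is measured is the change of medium, not the error of the continuum model.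

This pair: a change of 0.6 kcal/mol in the difference, within the 0.6 kcal/mol that covers eight pairs in ten; the (methoxycarbonyl)methyl member stays the lower member, in the gas phase and in the conductor-like model of toluene.

How often such an estimate holds was counted on some computed cases of the class; for further cases it may hold less often.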